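`C[CH:8]1[NH:5][C:2](=O)[CH2:7]1`

The bonds to be made and broken, C8-C7, N5-C2, C7-C2 and C8-N5, all lie in the ring of `C[CH:8]1[NH:5][C:2](=O)[CH2:7]1>>[H]/[N:5]=[CH:8]/C.O=[C:2]=[CH2:7]`.

Steps of two public data sets, computed anew, with the same pattern of forming, breaking and order-changing bonds between the same elements make up its class.

What is the starting molecule? It is a lactam with a ring of four atoms: a nitrogen, a carbonyl carbon, a methylene carbon and a carbon that bears a methyl group. Going round the ring, N5 is joined to C2 and to C8, and C7 is joined to C2 and to C8.

What sits on each of these atoms beyond the ring bonds? C2 carries the carbonyl oxygen through a double bond. N5 carries one hydrogen. C7 carries two hydrogens. C8 carries one hydrogen and the methyl group. No atom has a formal charge, here or in the products.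

Which bonds are lost? C8-C7 breaks and N5-C2 breaks. These two are opposite sides of the ring and share no atom, so the ring opens into two separate molecules, one holding N5 and C8, the other holding C2 and C7.

What is new in those two molecules? C8-N5 rises to a double bond, which makes the first product an imine, ethanimine, with its hydrogen still on N5. C7-C2 rises to a double bond, which makes the second product ketene, where C2 now bears two double bonds, one to oxygen and one to C7. No bond forms between atoms that were apart in the lactam.

What do the reacting atoms make at the saddle point? There C8, N5, C2 and C7 form a ring of four atoms.

Gas phase, electronic energies, barriers from the minimum at the reactant end of the path; the geometries come from B3LYP-D3(BJ)/def2-SVP.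

-0.6 kcal/mol: by so much this step's barrier moves from B3LYP/def2-SVP, 67.2 kcal/mol, to B3LYP-D3(BJ)/def2-SVP, 66.6 kcal/mol.

Among the 85 steps of its class computed alike the median move is -0.5 kcal/mol; between -0.8 kcal/mol and +0.1 kcal/mol lie eight of ten: this step lies inside that span.

A small median move, -0.5 kcal/mol: what counts on a next step of this class computed alike is the allowance, 0.6 kcal/mol around the barrier at B3LYP/def2-SVP with the median added: it held in eight of ten or more of these steps.

This step's own sum, 66.7 kcal/mol, misses its barrier at B3LYP-D3(BJ)/def2-SVP by 0.1 kcal/mol: within the allowance; taken as it is, the barrier at B3LYP/def2-SVP misses that at B3LYP-D3(BJ)/def2-SVP by 0.6 kcal/mol; this step is itself among the 85 steps counted.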